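Six atoms carry every change in `[CH2:4]=[C:1](OC)[O:6][CH2:2]/[CH:3]=[CH:7]/Cl`: C4, C1, O6, C2, C3 and C7. In the drawn reactant they make an open chain. C4 is the methylene end of a double bond to C1, C1 bears a methoxy group and O6, O6 is tied to the methylene carbon C2, and C2 leads on to the double bond between C3 and C7, where C7 holds the chlorine.

What has to happen for this chain to become `[CH2:2]=[CH:3][C@@H:7](Cl)[CH2:4][C:1](=[O:6])OC`? The two ends of the chain meet, and C4-C7 forms. In the middle of the chain O6-C2 breaks. Around them the double bonds move by one place each: C4-C1 drops to a single bond, C1-O6 rises to a double bond, C3-C7 drops to a single bond and C2-C3 rises to a double bond. One bond forms and one bond breaks, and an ester with a vinyl group next to the chlorine-bearing carbon is what remains. With labels the step reads `CO[C:1](=[CH2:4])[O:6][CH2:2]/[CH:3]=[CH:7]/Cl>>CO[C:1]([CH2:4][C@H:7](Cl)[CH:3]=[CH2:2])=[O:6]`.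

What shape does the saddle point take? At the saddle point the reacting atoms form a ring of six atoms, and the optimised structure has it as a chair. The geometries of this saddle point and of the minima on both sides were found at B3LYP-D3(BJ)/def2-SVP; every other level enters as a single point on those geometries.

How high is the barrier, and how does its value depend on the level that is named with it? A convention comes before any energy: barriers are counted from the reactant at its lowest located minimum; unless something else is named they are given in electronic energy, in the gas phase, at B3LYP-D3(BJ)/def2-SVP.

What does each level give for the climb? In the calculation, with the saddle point and the minima on both sides kept as optimised at B3LYP-D3(BJ)/def2-SVP, the barrier in electronic energy above the reactant at its lowest located minimum in the gas phase comes to 20.6 kcal/mol at B3LYP-D3(BJ)/def2-SVP, 23.2 kcal/mol at B3LYP/def2-SVP, 26.0 kcal/mol at M06-2X/6-31G(d), 25.8 kcal/mol at ωB97M-V/def2-TZVP and 27.2 kcal/mol at ωB97X-D/def2-SVP.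

How does the energy of the whole step come out? The geometry's own level yields a -35.8 kcal/mol reaction energy in electronic energy between the separate, relaxed molecules of the two sides at B3LYP-D3(BJ)/def2-SVP in the gas phase. The second level has a -35.4 kcal/mol reaction energy in electronic energy between the separate, relaxed molecules of the two sides at B3LYP/def2-SVP//B3LYP-D3(BJ)/def2-SVP in the gas phase. Next stands a -35.0 kcal/mol reaction energy in electronic energy between the separate, relaxed molecules of the two sides at M06-2X/6-31G(d)//B3LYP-D3(BJ)/def2-SVP in the gas phase. The fourth level returns a -36.7 kcal/mol reaction energy in electronic energy between the separate, relaxed molecules of the two sides at ωB97M-V/def2-TZVP//B3LYP-D3(BJ)/def2-SVP in the gas phase, and the fifth a -37.0 kcal/mol reaction energy in electronic energy between the separate, relaxed molecules of the two sides at ωB97X-D/def2-SVP//B3LYP-D3(BJ)/def2-SVP in the gas phase.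

How large is each shift of the barrier against the geometry's own level? In the same order of levels, going from B3LYP-D3(BJ)/def2-SVP to B3LYP/def2-SVP//B3LYP-D3(BJ)/def2-SVP, in electronic energy in the gas phase, raises the barrier, counted from the reactant at its lowest located minimum, by 2.6 kcal/mol. For the next one, going from B3LYP-D3(BJ)/def2-SVP to M06-2X/6-31G(d)//B3LYP-D3(BJ)/def2-SVP, in electronic energy in the gas phase, raises the barrier, counted from the reactant at its lowest located minimum, by 5.4 kcal/mol. Then, going from B3LYP-D3(BJ)/def2-SVP to ωB97M-V/def2-TZVP//B3LYP-D3(BJ)/def2-SVP, in electronic energy in the gas phase, raises the barrier, counted from the reactant at its lowest located minimum, by 5.2 kcal/mol. For the remaining level, going from B3LYP-D3(BJ)/def2-SVP to ωB97X-D/def2-SVP//B3LYP-D3(BJ)/def2-SVP, in electronic energy in the gas phase, raises the barrier, counted from the reactant at its lowest located minimum, by 6.6 kcal/mol.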